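On seeing `CN[CH2:4][C:2]#[N:8]` drawn next to `[C-:2]#[N+:8][CH2:4]NC`, the forecaster thought of a shift of the methylene carbon C4 from one end of the cyano group to the other. That much can be read off the drawings. The C4-C2 bond breaks, the C4-N8 bond forms, and the triple bond of the cyano unit is drawn triple on both sides, with formal charges appearing on N8 and C2 in the product. The three reacting atoms make a ring of three at the top of the path.

The forecaster pictured C4 bridging over the cyano unit and held loosely by both of its ends at once. It reasoned that the bridged arrangement would look like a cyanide anion paired with a cation-like carbon, so that the cost should depend on how well C4 could carry positive charge. The forecaster argued that the lone pair of the neighbouring methylamino nitrogen would feed into C4. From this it expected both partial bonds to be long, with the breaking one guessed somewhat longer than the forming one. The forecaster judged that the amino group should bring the barrier down, but that cutting a strong bond to a triply bonded carbon would still be costly. On the position of the top, the forecaster reasoned that the step should run toward the less stable isomer, so that the transition state should not come early. It thought of the bridge as a true midway structure and so expected a central transition state.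

Now to what the calculation gives, starting with geometry. The starting material has C4-C2 at 1.48 Å at the reactant end of the path, and the isonitrile has C4-N8 at 1.45 Å at the product end of the path. The saddle point shows lengths of 2.23 Å for C4-N8 and 2.17 Å for C4-C2 at the transition state. The guess that the breaking bond would be the longer of the two does not hold. To see how much bonding is left in that triangle, a convention is needed: the bond orders are of Wiberg's kind, in the IAO basis and the charges are IAO charges, at B3LYP-D3(BJ)/def2-SVP. The calculation gives a C4-C2 bond order of 0.31 at the transition state and a C4-N8 bond order of 0.23. As for the sequence, at the transition state, C4-C2 is further along than C4-N8, and on average the two forming and breaking bonds stand at 47% of their change in bond order at the transition state. For the migrating carbon the calculation gives a charge of -0.16 e on C4 at the reactant end of the path and a charge of -0.02 e on C4 at the transition state.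

For the energies, barriers are counted from the minimum at the reactant end of the path; unless something else is named they are given in electronic energy, in the gas phase, at ωB97M-V/def2-TZVP//B3LYP-D3(BJ)/def2-SVP. The calculation gives a barrier of 45.5 kcal/mol in electronic energy above the minimum at the reactant end of the path at ωB97M-V/def2-TZVP//B3LYP-D3(BJ)/def2-SVP in the gas phase. Across the whole step it gives a reaction energy of 17.1 kcal/mol in electronic energy between the minima at the two ends of the path at ωB97M-V/def2-TZVP//B3LYP-D3(BJ)/def2-SVP in the gas phase.

Then the guesses, one at a time. On the height of the climb, the blind forecast of 52.0 kcal/mol for the barrier in electronic energy above the minimum at the reactant end of the path at ωB97M-V/def2-TZVP//B3LYP-D3(BJ)/def2-SVP in the gas phase came out 6.5 kcal/mol too high. On where the top lies along the path, the blind forecast that the transition state would be central holds: this is a central transition state. On the new bond to nitrogen, the blind forecast of 1.94 Å for C4-N8 at the transition state came out 0.29 Å too short. On the old bond to carbon, the forecast of 2.02 Å for C4-C2 came out 0.15 Å too short, which counts as a hit.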